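What do the structures themselves say, as drawn? `O=C(C)N1[C@H](CC(c2ccc(Br)cc2)=N1)c1cc(Br)cc(Br)[c:6]1[O-:8].[Br:7][CH2:4]C=C>>C1(C[C@H](c2[c:6]([O:8][CH2:4]C=C)c(cc(c2)Br)Br)N(C(=O)C)N=1)c1ccc(Br)cc1.[Br-:7]`. On the left, O8 bears the formal negative charge and is bonded to the ring carbon C6. One ring neighbour of C6 carries a bromine atom. The other neighbour of C6 carries a second ring, which holds two adjacent nitrogen atoms, one of them acetylated. C4 is a methylene carbon that bears Br7 and a vinyl group. Between the two sides, O8-C4 forms and C4-Br7 breaks. In kind, the step is a substitution of halide by an aryloxide.

What has to be known before anyone says how high this step is? Which kind of energy is meant, and from what is the count made? The convention comes first: gas-phase electronic energy is meant, measured from the isolated molecules, where nothing else is named. Energies and coordinates were taken from a neural network potential named OrbMol v2. On that footing the saddle point shows a barrier of 2.2 kcal/mol above the isolated molecules, in electronic energy. The path was followed from one starting conformer.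

That figure leaves the vibrations out. What do they add, and how are the soft ones handled? The treatment of low modes after Grimme gives each vibration an entropy between that of a harmonic oscillator and that of a free rotor, closer to the rotor the softer the vibration, while zero-point energy and enthalpy stay harmonic. With the vibrations included, the saddle point has a barrier of 16.7 kcal/mol above the isolated molecules, in free energy (1 atm, 298 K, low modes treated after Grimme). Set side by side, the barrier measured from the isolated molecules rises by 14.5 kcal/mol when free energy replaces electronic energy.

What of the zero? The separated molecules are one choice, and the two partners held as a pair are another. Back with the bare energy, the saddle point shows a barrier of 17.4 kcal/mol above the two partners' complex, in electronic energy. The electronic barrier is 15.2 kcal/mol higher from the two partners' complex than from the isolated molecules. The free-energy counterpart is a barrier of 18.1 kcal/mol above the complex of both partners, in free energy. The potential was fitted to ωB97M-V with def2-TZVPD.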